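`C[C:1](=[O:8])[SiH2:7]C1CCC1`

Si7-O8 has to be made and Si7-C1 has to be broken in `C[C:1](=[O:8])[SiH2:7]C1CCC1>>C[C:1][O:8][SiH2:7]C1CCC1`. The step drawn here, read from left to right, is a 1,2-shift of silicon from carbon to oxygen in an acylsilane.

What surrounds the carbon of the carbonyl group? In the reactant, C1 has three neighbours: a methyl group, O8 through a double bond and Si7 through a single bond. O8 is bonded to C1 alone, and it stands at the end of the chain as drawn.

What surrounds the silicon? Si7 has four neighbours: C1, two hydrogens and a cyclobutyl group. That ring has four carbon atoms, all unlabelled, and it is drawn intact on both sides of the arrow. Its attachment to silicon is also drawn unchanged.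

Which bonds change, and between which atoms? One bond forms and one breaks. Si7-O8 forms, Si7-C1 breaks, and the two bonds share the silicon atom. C1 and O8 stay joined to each other, yet C1-O8 drops to a single bond. The three reacting atoms are therefore C1, O8 and Si7, and silicon is the atom that changes its partner. The methyl group stays on C1. Both hydrogens stay on Si7. Reactant and product contain the same atoms, and this is a change within one molecule.

What is new in the product? The new link is the bond between silicon and oxygen. O8 now bears two single bonds, to C1 and Si7. C1 now bears two neighbours, the methyl group and O8. Si7 now bears O8, its two hydrogens and its cyclobutyl group.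

Geometries from B3LYP-D3(BJ)/def2-SVP; on them electronic energies in the gas phase, barriers from the reactant at its lowest located minimum.

+0.5 kcal/mol: by so much this step's barrier moves from B3LYP/def2-SVP, 36.0 kcal/mol, to B3LYP-D3(BJ)/def2-SVP, 36.5 kcal/mol. For that change the class's median is +1.4 kcal/mol over 77 steps computed alike; eight of ten lie between +0.6 kcal/mol and +2.1 kcal/mol; this step lies under the lower end of that span. What to allow for on a next step of this class computed alike: 0.8 kcal/mol around the barrier at B3LYP/def2-SVP with the class's median added, as in eight of ten or more of these steps. On this step itself 36.0 kcal/mol with the median added gives 37.4 kcal/mol, 0.9 kcal/mol from the 36.5 kcal/mol at B3LYP-D3(BJ)/def2-SVP: outside that allowance; without the median added the miss is 0.5 kcal/mol; this step is one of the 77 steps counted.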